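Question: which bonds have to be made and broken to turn the two molecules of `CC[C:3](=[CH2:2])[CH:7]=[O:8].C1C[CH:9]=[CH:6]O1>>CC[C:3]1=[CH:7][O:8][C@@H:9]2CCO[C@@H:6]2[CH2:2]1` into the product, and what does the calculation give for this step and for a further one of its class?

The step drawn here, read from left to right, is a hetero-Diels-Alder reaction of a heterodiene with an alkene.

C2-C6 and O8-C9 are the two new bonds. Of the drawn double bonds, C2-C3 drops to a single bond, C7-O8 drops to a single bond, and C6-C9 drops to a single bond. C3-C7 rises to a double bond.

The first reactant, `[CH2:2]=[C:3]([CH:7]=[O:8])CC`, is an open-chain aldehyde: C7 is the aldehyde carbon, double-bonded to O8 and bonded to C3, and C3 carries an ethyl group and the methylene end C2. The second reactant, `[CH:9]1=[CH:6]OCC1`, is a dihydrofuran, a ring of five atoms with one oxygen. In it, C6 is bonded to the ring oxygen and C9 to a ring methylene group, and each bears one hydrogen. The product, `CC[C:3]1=[CH:7][O:8][C@@H:9]2CCO[C@@H:6]2[CH2:2]1`, holds a new ring of six atoms, made up of C2, C3, C7, O8, C9 and C6, and this ring shares C6-C9 with the five-membered ring. C6 and C9 are each bonded to one oxygen there, and both are drawn as stereocentres.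

The geometries come from B3LYP-D3(BJ)/def2-SVP and stay the same at both levels; each reaction energy is taken between the separate, relaxed molecules of the two sides; all energies are electronic energies in the gas phase. The reaction energy of this step is -28.9 kcal/mol at B3LYP-D3(BJ)/def2-SVP, -21.7 kcal/mol at B3LYP-D3(BJ)/def2-TZVP: a shift of +7.2 kcal/mol. Over 174 counted steps of this class, the median shift is +7.1 kcal/mol and eight of ten fall between +6.6 kcal/mol and +7.9 kcal/mol; among those counted, this step lies inside that span. With a further step of this class in hand, add 7.1 kcal/mol to the value at B3LYP-D3(BJ)/def2-SVP, and the result estimates its reaction energy at B3LYP-D3(BJ)/def2-TZVP, allowing 0.8 kcal/mol, that span's farthest reach from its median; such a margin covers the move from one level to the other and says nothing of the error left at the second. Applied to this step, the rule turns -28.9 kcal/mol into -21.8 kcal/mol (plus 7.1 kcal/mol), against -21.7 kcal/mol at B3LYP-D3(BJ)/def2-TZVP, a gap of 0.1 kcal/mol, inside the margin.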